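Before the forecaster lay the drawn structures, the list of bonds that change, the level and the medium, and no number of the calculation: no energy, no distance, no bond order. The step as drawn is `CO[C:9]1=[C:1](OC)[C@H:3](OC)[C:8]1=O>>CO[C:9](/[C:1](OC)=[CH:3]/OC)=[C:8]=O`. The step drawn here, read from left to right, is an electrocyclic ring opening of a cyclobutenone to a vinylketene.

The reactant is a four-membered ring that bears three methoxy groups and a carbonyl group. Its ring atoms are C9, C1, C3 and C8. C8 carries the carbonyl oxygen, C3 carries a hydrogen and a methoxy group, and C9 and C1 each carry a methoxy group on either end of the ring double bond. In the drawing, C8-C3 breaks. C1-C3 rises to a double bond, C9-C1 drops to a single bond, and C8-C9 rises to a double bond, which makes C8 the central carbon of the ketene.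

The forecaster reasoned that the methoxy group on C3 should donate into the developing pi system while turning outward. It reasoned that the methoxy groups on C9 and C1 should stabilize the product, and that the conjugated ketene should lie below the ring. The forecaster concluded that these effects should lower the barrier relative to an unsubstituted ring of this class. The forecaster assumed that C8-C3 would stretch by the amount usual for opening such a ring, and that the donor on C3 should allow slightly earlier cleavage. The forecaster reasoned that the opening should release energy, and that the ring should have only partly flattened at that stretch. It concluded that the transition state should be central.

What follows is electronic energy at ωB97X-D/def2-SVP on geometries from B3LYP-D3(BJ)/def2-SVP in the gas phase wherever nothing else is named, with each barrier counted from the minimum at the reactant end of the path. The calculation assigns the opening a 30.1 kcal/mol barrier in electronic energy above the minimum at the reactant end of the path at ωB97X-D/def2-SVP//B3LYP-D3(BJ)/def2-SVP in the gas phase. The blind forecast of 25.0 kcal/mol for the barrier in electronic energy above the minimum at the reactant end of the path at ωB97X-D/def2-SVP//B3LYP-D3(BJ)/def2-SVP in the gas phase was 5.1 kcal/mol too low. For the step as a whole, the computed energies give a reaction energy of 21.7 kcal/mol in electronic energy between the minima at the two ends of the path at ωB97X-D/def2-SVP//B3LYP-D3(BJ)/def2-SVP in the gas phase. The forecaster's guess that the opening would release energy does not hold at this level: the ketene lies above the ring.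

The breaking bond comes next. The optimised structures place C8-C3 at 1.58 Å at the reactant end of the path and C8-C3 at 2.24 Å at the transition state. As to that distance, the forecast of 2.10 Å for C8-C3 was 0.14 Å too short, which counts as a hit.

By bond order is meant the Wiberg bond order in the IAO basis, by charge the IAO charge, at B3LYP-D3(BJ)/def2-SVP. The carbonyl end of the breaking bond carries 0.30 e on C8 at the reactant end of the path and 0.30 e on C8 at the transition state. Its other end carries 0.04 e on C3 at the reactant end of the path and -0.02 e on C3 at the transition state. All four changing bonds can be read at the saddle point. The optimised structure has a C8-C3 bond order of 0.32 and a C8-C9 bond order of 1.36. Beside these stand a C1-C3 bond order of 1.29 and a C9-C1 bond order of 1.23. C8-C3 has made 68% of its change in bond order. In the calculation, along the path the bonds change in one stage. On the position of the saddle point along the path, the blind forecast that the transition state would be central does not hold: the saddle point is late.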